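Two bonds have to be made in `CCC[C:9](=[C:4]=[O:10])[C:7](C)=[O:5].CO[C:3]#[CH:6]>>CCC[c:9]1[c:4](=[O:10])[c:3](OC)[cH:6][o:5][c:7]1C`: O5-C6, which joins the acetyl oxygen to the terminal alkyne carbon, and C4-C3, which joins the central ketene carbon to the alkyne carbon bearing the methoxy group. No bond has to be broken outright. The drawn product carries a six-membered ring of C9, C4, C3, C6, O5 and C7, with the propyl group on C9, the methyl group on C7, the methoxy group on C3 and a hydrogen on C6. O10 stays on C4 as the ring carbonyl oxygen. Within the ring, the drawn bonds change as well: O5-C7 drops to a single bond, C9-C4 drops to a single bond, C6-C3 drops to a double bond, and C7-C9 rises to a double bond. The step drawn here, read from left to right, is a [4+2] cycloaddition of an alpha-oxoketene with an alkyne to a 4H-pyran-4-one.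

The saddle point of this step and the minima on both sides were optimised at B3LYP-D3(BJ)/def2-SVP, and each other level is a single point on those geometries. How high is the barrier at the level of the optimisation? How far from that number do the single points stand? The setting, unless another is named: electronic energy, B3LYP-D3(BJ)/def2-SVP, the gas phase, with a barrier measured from the separated molecules. The optimised saddle point gives a barrier that comes to 19.7 kcal/mol in electronic energy above the separated molecules at B3LYP-D3(BJ)/def2-SVP in the gas phase. The first single point returns a barrier that comes to 24.1 kcal/mol in electronic energy above the separated molecules at M06-2X/6-31G(d)//B3LYP-D3(BJ)/def2-SVP in the gas phase. The second single point comes out with a barrier that comes to 28.9 kcal/mol in electronic energy above the separated molecules at ωB97X-D/def2-TZVP//B3LYP-D3(BJ)/def2-SVP in the gas phase.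

What separates the two sides of the step in energy? The optimised minima give a -67.4 kcal/mol reaction energy in electronic energy between the separate, relaxed molecules of the two sides at B3LYP-D3(BJ)/def2-SVP in the gas phase. From the first single point comes a -69.0 kcal/mol reaction energy in electronic energy between the separate, relaxed molecules of the two sides at M06-2X/6-31G(d)//B3LYP-D3(BJ)/def2-SVP in the gas phase. The second single point yields a -61.5 kcal/mol reaction energy in electronic energy between the separate, relaxed molecules of the two sides at ωB97X-D/def2-TZVP//B3LYP-D3(BJ)/def2-SVP in the gas phase.

How large is the shift of each single-point barrier against the level of the optimisation? For the first single point, with B3LYP-D3(BJ)/def2-SVP as the reference, M06-2X/6-31G(d)//B3LYP-D3(BJ)/def2-SVP gives a barrier, counted from the separated molecules, that is 4.4 kcal/mol higher, in electronic energy in the gas phase. For the second single point, with B3LYP-D3(BJ)/def2-SVP as the reference, ωB97X-D/def2-TZVP//B3LYP-D3(BJ)/def2-SVP gives a barrier, counted from the separated molecules, that is 9.2 kcal/mol higher, in electronic energy in the gas phase.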